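In the rearrangement of `C=COC/C=C\c1ccccc1F`, how do the chair path and the boat path compare in their transition states and their barriers?

Both paths begin at one reactant, `Fc1ccccc1/[CH:6]=[CH:9]\[CH2:3][O:7][CH:1]=[CH2:5]`, and both arrive at one product, `Fc1ccccc1[C@H:6]([CH2:5][CH:1]=[O:7])[CH:9]=[CH2:3]`. In the reactant, O7 links two carbon chains. On one side it carries C1, and C1 is doubly bonded to the terminal carbon C5. On the other side it carries the methylene carbon C3, which is joined to C9, and C9 is doubly bonded to C6. The fluorophenyl ring stands on C6, with its fluorine on the ring carbon next to the point of attachment. Reading across to the product, C6 now bears the ring, C5 and C9. C1 has become an aldehyde carbon, and C3 is the terminal carbon of a new vinyl group.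

The bond changes are common to both paths. One new bond forms, C5-C6. One bond breaks, O7-C3. The double bonds shift as well: C1-O7 rises to a double bond, C3-C9 rises to a double bond, C5-C1 drops to a single bond and C9-C6 drops to a single bond. The reacting atoms C1, C5, C6, C9, C3 and O7 form a ring of six atoms at the transition state of each path.

The fork therefore lies in the name of that ring's shape and in no bond: one path goes through a chair, the other through a boat. Three questions stay open. How long are C5-C6 and O7-C3 at each transition state, and which has come further? How high is each barrier? What differs between the two saddle points?

The charges are IAO charges and the bond orders are of Wiberg's kind, in the IAO basis, at B3LYP-D3(BJ)/def2-SVP.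

Take the chair path. To reach the product, C5 has to meet C6 and O7 has to part from C3. The optimised chair structure has C5-C6 at 2.42 Å and O7-C3 at 1.97 Å at the chair transition state. Which of these two bonds has moved further? O7-C3 is further along than C5-C6 at the chair transition state.

Now the boat path, with its own pair of distances. The optimised boat structure has C5-C6 at 2.50 Å and O7-C3 at 2.03 Å at the boat transition state. The same question goes to this structure: which bond has moved further? At the boat transition state, C5-C6 is less advanced than O7-C3. And where does the saddle point stand along the way from reactant to product? The transition state is central in both paths.

Energies come next. Barriers are counted from the reactant at its lowest located minimum; unless something else is named they are given in electronic energy, in the gas phase, at ωB97M-V/def2-TZVP//B3LYP-D3(BJ)/def2-SVP. How high is each barrier? Going from the boat path to the chair path lowers the barrier in electronic energy above the reactant at its lowest located minimum at ωB97M-V/def2-TZVP//B3LYP-D3(BJ)/def2-SVP in the gas phase by 4.6 kcal/mol, from 40.1 kcal/mol to 35.5 kcal/mol. As the verdict on this pair, the chair path is favoured over the boat path, of the paths computed.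

The two paths connect one reactant with one product. In the calculation, the reaction energy in electronic energy between the separate, relaxed molecules of the two sides at ωB97M-V/def2-TZVP//B3LYP-D3(BJ)/def2-SVP in the gas phase on the boat path, -15.7 kcal/mol, and that on the chair path, -15.7 kcal/mol, are about the same. A second pair of barriers comes from the geometry calculations themselves: the barrier in electronic energy above the reactant at its lowest located minimum at B3LYP-D3(BJ)/def2-SVP in the gas phase on the boat path, 32.9 kcal/mol, is higher than that on the chair path, 29.4 kcal/mol.

What differs between the two saddle points? Take the new bond. C5-C6 at the boat transition state, 2.50 Å, is longer than that bond at the chair transition state, 2.42 Å. Then take the breaking bond. O7-C3 at the boat transition state, 2.03 Å, is longer than that bond at the chair transition state, 1.97 Å. Turning to the atoms of the ring, the two paths are about the same in the charge on O7, the charge on C3 and the charge on C6, all at the transition state. On C5, the chair structure carries a charge of -0.32 e on C5 at the chair transition state, and the boat structure carries a charge of -0.34 e on C5 at the boat transition state.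

Does the C5-C6 distance at the transition state go along with the barrier here?

In this pair the lower barrier in electronic energy above the reactant at its lowest located minimum at ωB97M-V/def2-TZVP//B3LYP-D3(BJ)/def2-SVP in the gas phase goes with the shorter C5-C6 distance at the transition state.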